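`CC(=O)OC[C:4](=[O:7])[CH2:1][Si:3](C)(C)C>>CC(=O)OC[C:4]([O:7][Si:3](C)(C)C)=[CH2:1]`

`C[Si:3](C)(C)[CH2:1][C:4](C1CC1)=[O:7]>>C[Si:3](C)(C)[O:7][C:4](C1CC1)=[CH2:1]`

One class holds both reactions shown: taken from left to right as drawn, either one is a 1,3-shift of a silyl group from carbon to oxygen.

One change separates the two structures: the group on C4. The acetoxymethyl member has a methylene there, bonded to an oxygen that carries an acetyl group. The cyclopropyl member has a cyclopropyl ring there, bonded through one of its carbons.

Notes on the two ends, the same for both members. Left-hand side: a ketone, with C4 as the carbonyl carbon, O7 as its oxygen, and C1 as the methylene next to it, which carries the trimethylsilyl group through Si3. Right-hand side: a silyl enol ether, with C1 as a terminal methylene and the trimethylsilyl group on O7. New on the right-hand side: Si3-O7. Gone from it: Si3-C1. C1-C4 rises to a double bond and C4-O7 drops to a single bond.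

Position of the varied group, on each side: directly on C4, the atom shared by C1-C4 and C4-O7, and next to C1 and O7, the two atoms that take turns holding Si3. In the acetoxymethyl member the ester oxygen stands one methylene away from C4.

A reaction energy is, for both members, the difference between the reactant and the product, each at its lowest located minimum, left-hand side subtracted from right-hand side; the reaction energies compared are electronic ones, for the gas phase; which member has the lower, that is the more negative, reaction energy is said only for differences above 1.0 kcal/mol; the same structures, those optimised at B3LYP-D3(BJ)/def2-SVP, are used at both levels.

The reaction energies at B3LYP/def2-SVP are -5.8 kcal/mol (the acetoxymethyl member) and -7.0 kcal/mol (the cyclopropyl member): a difference of 1.2 kcal/mol, and the cyclopropyl member lies lower.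

The acetoxymethyl member has a reaction energy of -5.2 kcal/mol at B3LYP-D3(BJ)/def2-SVP, the cyclopropyl member one of -5.8 kcal/mol; neither is named as the lower, since 0.6 kcal/mol is too close to call.

The difference, the cyclopropyl member's reaction energy less the acetoxymethyl member's, is itself a reaction energy: that of a formal exchange, the cyclopropyl member's reaction run forwards and the acetoxymethyl member's run backwards.

As the level changes, the acetoxymethyl member's reaction energy shifts by +0.6 kcal/mol, the cyclopropyl member's by +1.2 kcal/mol; with its sign, the difference is -1.2 kcal/mol before and -0.6 kcal/mol after the change, 0.6 kcal/mol apart.

In this class, where 196 pairs of 185 reactions are counted, 0.6 kcal/mol is the median size of a difference's change, 1.4 kcal/mol that of a reaction energy's shift; in eight pairs out of ten the change is 1.4 kcal/mol or less; for the 156 pairs that can be ranked at B3LYP/def2-SVP, the ranking at B3LYP-D3(BJ)/def2-SVP is the same in 135, reversed in none and too close to call in 21; this pair was itself counted.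

If the pair is a new one of this class, no correction is applied: the difference at B3LYP/def2-SVP is taken over at B3LYP-D3(BJ)/def2-SVP, and eight times out of ten that misses by 1.4 kcal/mol or less; in 135 of the 156 ranked pairs the lower member stays the same; one reaction energy alone shifts by 1.4 kcal/mol in the median, at least double the 0.6 kcal/mol of a difference; whether either level is right in itself, these counts do not say.

This pair's own difference changes by 0.6 kcal/mol between the two settings, within the rule's 1.4 kcal/mol; at B3LYP/def2-SVP the lower reaction energy belongs to the cyclopropyl member; at B3LYP-D3(BJ)/def2-SVP the call is too close.

How often such an estimate holds was counted on some computed cases of the class; for further cases it may hold less often.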